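Look at what sits around the reacting atoms in `CNC(=O)[C@H:5]([CH:9]=[CH2:7])[O:4][C:3](N(C)C)=[CH2:1]>>CNC(=O)/[CH:5]=[CH:9]/[CH2:7][CH2:1][C:3](N(C)C)=[O:4]`. On the left, C5 carries a methylamide group and the vinyl arm C9 to C7, and O4 ties C5 to C3. C3 carries a dimethylamino group and the methylene end C1. On the right, C3 is the carbonyl carbon of a dimethylamide group, and the double bond C5-C9 stands next to the methylamide group. C1-C7 forms and O4-C5 breaks.

The step drawn here, read from left to right, is a Claisen-type [3,3]-sigmatropic rearrangement of an allyl vinyl or allyl aryl ether, sulfide or amine.

The calculated saddle point is a boat, with the reacting atoms in a ring of six atoms.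

From the structures one would expect the dimethylamino group on C3 to ease cleavage of O4-C5 and the barrier to lie under that of a plain allyl vinyl ether. The forecaster reasoned that the amide carbonyl on C5 would help as well. The forecaster thought eclipsing along the forming C1-C7 bond would make the boat cost more than a chair. For the reaction energy the forecaster expected a strongly downhill step. The forecaster reasoned that a strong amide carbon-oxygen double bond would be gained, and that the new C5-C9 double bond would be conjugated with the carbonyl on C5.

Here the level is ωB97M-V/def2-TZVP//B3LYP-D3(BJ)/def2-SVP in the gas phase, energies are told in electronic energy and a barrier is measured from the reactant at its lowest located minimum, save where something else is named. The climb comes out as a barrier of 26.9 kcal/mol above the reactant at its lowest located minimum, in electronic energy at ωB97M-V/def2-TZVP//B3LYP-D3(BJ)/def2-SVP in the gas phase. The blind forecast of 29.0 kcal/mol for the barrier in electronic energy above the reactant at its lowest located minimum at ωB97M-V/def2-TZVP//B3LYP-D3(BJ)/def2-SVP in the gas phase was 2.1 kcal/mol too high.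

A chemist planning a reaction will meet this barrier in other kinds of energy. Zero-point energy comes next, with a barrier of 25.7 kcal/mol above the reactant at its lowest located minimum, in electronic energy with zero-point energy at ωB97M-V/def2-TZVP//B3LYP-D3(BJ)/def2-SVP in the gas phase. Enthalpy gives a barrier of 25.4 kcal/mol above the reactant at its lowest located minimum, in enthalpy at ωB97M-V/def2-TZVP//B3LYP-D3(BJ)/def2-SVP in the gas phase. The harmonic treatment of free energy gives a barrier of 26.8 kcal/mol above the reactant at its lowest located minimum, in free energy (harmonic, 1 atm) at ωB97M-V/def2-TZVP//B3LYP-D3(BJ)/def2-SVP in the gas phase. Low modes after Grimme bring a barrier of 26.3 kcal/mol above the reactant at its lowest located minimum, in free energy (low modes after Grimme, 1 atm) at ωB97M-V/def2-TZVP//B3LYP-D3(BJ)/def2-SVP in the gas phase. The standard state of a free energy for dissolved species is the fixed concentration to which each species is referred. On that footing the Grimme treatment has a barrier of 26.3 kcal/mol above the reactant at its lowest located minimum, in free energy (low modes after Grimme, 1 M) at ωB97M-V/def2-TZVP//B3LYP-D3(BJ)/def2-SVP in the gas phase.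

The same structures can also go to other methods. One set of structures, the saddle point and the minima on both sides as optimised at B3LYP-D3(BJ)/def2-SVP, gives a barrier in electronic energy above the reactant at its lowest located minimum in the gas phase of 18.9 kcal/mol at B3LYP-D3(BJ)/def2-SVP, 21.8 kcal/mol at B3LYP/6-31G(d), 27.7 kcal/mol at M06-2X/def2-TZVP, 26.3 kcal/mol at ωB97X-D/def2-TZVP and 26.9 kcal/mol at ωB97M-V/def2-TZVP.

A solvent comes at the end of this check. Here, at B3LYP-D3(BJ)/def2-SVP, in electronic energy, the SMD (solvation model based on density) continuum model of acetonitrile in place of the gas phase moves the barrier, counted from the reactant at its lowest located minimum, by 0.0 kcal/mol: the two values count as about the same.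

Now the product side. The path shows a -38.2 kcal/mol reaction energy between the minima at the two ends of the path, in electronic energy at ωB97M-V/def2-TZVP//B3LYP-D3(BJ)/def2-SVP in the gas phase. The step also has a -34.6 kcal/mol reaction energy between the reactant and the product, each at its lowest located minimum, in electronic energy at ωB97M-V/def2-TZVP//B3LYP-D3(BJ)/def2-SVP in the gas phase. The blind forecast of -24.0 kcal/mol for the reaction energy in electronic energy between the reactant and the product, each at its lowest located minimum at ωB97M-V/def2-TZVP//B3LYP-D3(BJ)/def2-SVP in the gas phase was 10.6 kcal/mol too high.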